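In `C[C:7](OC[C:9](N)([OH:3])[CH3:8])=[O:5]>>C[C:7](OC[C:9](N)=[O:3])([OH:5])[CH3:8]`, the bonds to make are C8-C7 and O5-H3, and the bonds to break are C9-C8 and O3-H3. Sorted by what happens to the bonds, this step stands with steps that start from one molecule, from two public data sets, recomputed alike, in which likewise a carbon-carbon bond forms, a hydrogen-oxygen bond forms, a carbon-carbon bond breaks, a hydrogen-oxygen bond breaks, a carbon-oxygen single bond becomes a double bond and a carbon-oxygen double bond becomes a single bond. The class takes in which changing bonds share an atom and leaves out all else in a structure; in size the members go up to 10 non-hydrogen atoms. The starting molecule is an acetate ester whose alcohol part ends in a carbon holding both an amino group and a hydroxyl group. Its acyl carbon C7 carries a methyl group, the double-bonded oxygen O5 and the ester oxygen. The ester oxygen leads through a methylene carbon to C9, and these two atoms are all that separate C7 from C9 in the chain. C9 carries four different groups: the amino group, the hydroxyl oxygen O3 with its hydrogen H3, the methyl carbon C8 and that methylene carbon. C9-O3 rises to a double bond, and C7-O5 drops to a single bond. At the saddle point the reacting atoms C7, C8, C9, O3, H3 and O5 form a ring of six atoms. The product has a new amide at C9, which now bears the amino group, the double-bonded O3 and the methylene carbon, while C7 now bears two methyl groups, the hydroxyl oxygen O5 with the former H3, and the ester oxygen. Electronic energies in the gas phase, barriers from the minimum at the reactant end of the path; both levels on geometries from B3LYP-D3(BJ)/def2-SVP. The barrier of this step: 65.6 kcal/mol at B3LYP-D3(BJ)/def2-SVP; 72.9 kcal/mol at ωB97M-V/def2-TZVP; the move, +7.3 kcal/mol. Its class, 178 steps computed alike, has a median of +4.3 kcal/mol for that change, with eight of ten from +1.9 kcal/mol to +7.0 kcal/mol: this step lies over the upper end of that span. For a next step of this class computed alike, add the class's median to its barrier at B3LYP-D3(BJ)/def2-SVP and allow 2.7 kcal/mol either way for the barrier at ωB97M-V/def2-TZVP: in the class itself that held for eight of ten or more of the steps. Left as it stands, this step's 65.6 kcal/mol at B3LYP-D3(BJ)/def2-SVP lies 7.3 kcal/mol from its barrier at ωB97M-V/def2-TZVP; the class's median added gives a sum of 69.9 kcal/mol, 3.0 kcal/mol away: outside the allowance. This step is one of the 178 steps counted.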